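Question: along the path of `C[N-:4][N+:6]#[C:9]c1cccc(F)c1.c1csc([CH:1]=[O:8])c1>>C[N:4]1[N:6]=[C:9](c2cccc(F)c2)[O:8][C@@H:1]1c1cccs1`, where does the transition state lie, how high is it, and what do the new bonds look like on either side of it?

Answer: two bonds have to be made, C9-O8 and N4-C1, and as drawn no bond breaks outright. O8-C1 drops to a single bond. C9-N6 is drawn as a triple bond on the left and as a double bond on the right.

In `C[N-:4][N+:6]#[C:9]c1cccc(F)c1` the chain N4, N6, C9 carries the negative formal charge on N4 and the positive one on N6; N4 bears the methyl group and C9 the fluorophenyl ring. In `[O:8]=[CH:1]c1cccs1` C1 bears the thiophene ring and a hydrogen, and O8 is its carbonyl oxygen. The two ends of the chain, N4 and C9, are the atoms that take up C1 and O8: N4 binds C1 and C9 binds O8, so a five-membered ring closes in `C[N:4]1[N:6]=[C:9](c2cccc(F)c2)[O:8][C@@H:1]1c1cccs1`, with N6 bonded to no new atom. That ring runs N4, N6, C9, O8, C1, with N6 and C9 joined by the double bond. As drawn, from left to right, this step is a 1,3-dipolar cycloaddition of a nitrile imine to a carbonyl group.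

Now the path. Unless something else is named, an energy here is an electronic energy at B3LYP-D3(BJ)/def2-SVP in the gas phase and a barrier is counted from the complex of the two partners. Bond orders are Wiberg bond orders in the IAO basis.

The atoms to watch are C9 with O8 and N4 with C1, the two pairs that end up bonded. The point at 25% of the stretch of the path in which the bonds change has an electronic energy at B3LYP-D3(BJ)/def2-SVP in the gas phase of 7.7 kcal/mol above the complex of the two partners, with 2.37 Å for C9-O8 (bond order 0.09), 2.38 Å for N4-C1 (0.15).

Where does the transition state lie? The transition state is reached at 47% of the stretch of the path in which the bonds change. How high is that transition state? The calculation finds a barrier of 10.2 kcal/mol at B3LYP-D3(BJ)/def2-SVP in the gas phase, in electronic energy, above the complex of the two partners. Beside it stands a barrier of 11.0 kcal/mol at ωB97M-V/def2-TZVP//B3LYP-D3(BJ)/def2-SVP in the gas phase, in electronic energy, above the complex of the two partners.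

Is that transition state early or late? Early or late is judged here by the bond orders: on average the two forming bonds have come 27% of their way at the transition state (early under 40%, late over 60%), which makes it early; the place on the way, in per cent of the stretch, is a second measure. Along the path the bonds change in one stage.

On the product side of the saddle point, how long are C9-O8 and N4-C1, and what bond orders do they have? The point at 97% of the stretch of the path in which the bonds change has an electronic energy at B3LYP-D3(BJ)/def2-SVP in the gas phase of 29.5 kcal/mol below the complex of the two partners, with 1.43 Å for C9-O8 (bond order 0.96), 1.56 Å for N4-C1 (0.91). From the point at 97% of that stretch the energy has 11.7 kcal/mol yet to fall to the minimum at the product end of the path. For the whole step, the calculation gives a -41.2 kcal/mol reaction energy at B3LYP-D3(BJ)/def2-SVP in the gas phase, in electronic energy, between the minima at the two ends of the path. For steps of this kind the more reliable ωB97M-V/def2-TZVP puts the reaction energy about 8 kcal/mol lower than B3LYP-D3(BJ)/def2-SVP does, which would make it about -49 kcal/mol for this step.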